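`Br[C:5]([CH:6]=[CH2:8])=[CH2:4].C1CC1[CH:2]=[O:9]>>Br[C:5]1=[CH:6][CH2:8][O:9][C@@H:2](C2CC2)[CH2:4]1`

`Br[C:5]([CH:6]=[CH2:8])=[CH2:4].CC[CH:2]=[O:9]>>CC[C@H:2]1[CH2:4][C:5](Br)=[CH:6][CH2:8][O:9]1`

As drawn, from left to right, either reaction is a hetero-Diels-Alder reaction of a diene with a heterodienophile.

The single change between the cyclopropyl member and the ethyl member is the group on C2: a cyclopropyl ring in the cyclopropyl member, an ethyl chain in the ethyl member. The diene is the same molecule in both, a butadiene with bromine on C5; its four carbons run C4, C5, C6, C8, with C4 and C8 as the two methylene ends. The partner is an aldehyde, cyclopropanecarbaldehyde in the cyclopropyl member and propanal in the ethyl member, with C2 as the carbonyl carbon and O9 as its oxygen. Two bonds form, the same two in each reaction: C4-C2 forms and C8-O9 forms. None of the drawn bonds breaks. C2-O9 drops to a single bond, C4-C5 drops to a single bond, C6-C8 drops to a single bond, and C5-C6 rises to a double bond. The changed group is attached directly to C2, a reacting atom and one end of the new C4-C2 bond. The group's own bonds stay as drawn. Each product is a six-membered ring of C2, C4, C5, C6, C8 and O9, with one ring oxygen and bromine on the ring double bond.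

Both members' barriers are counted from the separated molecules; gaps of 1.0 kcal/mol or less are left uncalled; the energies at both levels rest on the geometries optimised at B3LYP-D3(BJ)/def2-SVP; the numbers compared are electronic energies in the gas phase. The members are compared by their exo transition states, and the endo ones are left out.

The cyclopropyl member's barrier stands at 23.9 kcal/mol and the ethyl member's at 22.2 kcal/mol at B3LYP-D3(BJ)/def2-SVP: the ethyl member has the lower one, by 1.7 kcal/mol.

For the cyclopropyl member the barrier at ωB97M-V/def2-TZVP is 28.7 kcal/mol, for the ethyl member it is 27.1 kcal/mol; the ethyl member's is the lower by 1.6 kcal/mol.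

Set against B3LYP-D3(BJ)/def2-SVP, ωB97M-V/def2-TZVP moves the cyclopropyl member's barrier by +4.8 kcal/mol and the ethyl member's by +4.9 kcal/mol; the gap, the ethyl member's barrier less the cyclopropyl member's, goes from -1.7 kcal/mol to -1.6 kcal/mol: a move of 0.1 kcal/mol.

Over 509 counted pairs, made of 516 reactions of this class, 5.1 kcal/mol is the median size of a barrier's move and 0.5 kcal/mol that of a gap's; eight of ten gaps move by 0.9 kcal/mol or less; of the 357 pairs whose gap is called at B3LYP-D3(BJ)/def2-SVP, the order is kept at ωB97M-V/def2-TZVP by 331, turned round by 1 and too close to call for 25; this pair is among those counted.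

If a further pair of this class is in question, carry the gap over from B3LYP-D3(BJ)/def2-SVP to ωB97M-V/def2-TZVP unchanged and allow 0.9 kcal/mol, which covers eight cases of ten; the barriers themselves move at least twice as far: 5.1 kcal/mol in the median against 0.5 kcal/mol; none of these numbers says how accurate either level is.

Worked on this pair: a move of 0.1 kcal/mol, within the 0.9 kcal/mol that eight of ten keep; the order of the two holds, with the ethyl member the lower at B3LYP-D3(BJ)/def2-SVP as at ωB97M-V/def2-TZVP.

How often such an estimate holds was counted on some computed cases of the class; for further cases it may hold less often.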